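The step is drawn as `C/C(O)=[C:8](/O)[CH:4](C)[C-:6]=[NH2+:3]>>C/C(O)=[C:8](O)\[C:6]([NH2:3])=[CH:4]\C`. A carbon-carbon bond forms, a carbon-carbon bond breaks, a carbon-carbon single bond becomes a double bond and a carbon-nitrogen double bond becomes a single bond: this step and the other members of its class, steps that start from one molecule, taken from a public data set and computed anew, share this pattern of bonds. Of a structure only the changing bonds, and which of them have an atom in common, decide on membership; 9 non-hydrogen atoms is the largest member's size.

C8-C6 has to be made and C8-C4 has to be broken, and both bonds belong to C8. In the reactant, C8 is an alkene carbon that bears a hydroxyl group and is joined to C4 by a single bond. Its double bond runs to an unlabelled carbon that carries a second hydroxyl group and a methyl group. C4 is a saturated carbon with one hydrogen and a methyl group, and it links C8 to C6, so C8 and C6 start out as two atoms with C4 between them. C6 bears no hydrogen; it has a formal negative charge and a double bond to N3. N3 carries two hydrogens and a formal positive charge, which leaves the molecule neutral overall. At the saddle point, three of the four labelled atoms, C4, C6 and C8, form a ring, and N3 lies outside it. In the product, C6-C4 rises to a double bond and C6-N3 drops to a single bond. N3 is now an uncharged amino group on C6, the formal charges are gone, and the new bond C8-C6 joins two carbon-carbon double bonds.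

In this class one molecule passes through the saddle point; level, geometries and harmonic frequencies: B3LYP-D3(BJ)/def2-SVP, gas phase; both barriers count from the minimum at the reactant end of the path. The energy that vibrations keep at absolute zero, the zero-point energy, differs between starting point and saddle point: that difference is added to the electronic barrier. For this step the calculation gives 20.0 kcal/mol in electronic energy and 18.5 kcal/mol with zero-point energy: its correction is -1.5 kcal/mol. Counted over 114 of the class's steps, the correction has a median of -1.7 kcal/mol; the middle four fifths reach from -2.2 kcal/mol to -1.3 kcal/mol; the step told here lies inside that range. For a further step of the class: its electronic barrier less 1.7 kcal/mol, margin 0.5 kcal/mol: enough in at least four of five counted steps. The rule's answer for this step is 18.3 kcal/mol, the calculated barrier 18.5 kcal/mol; they part by 0.2 kcal/mol: inside the margin.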